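The reaction as drawn: `C1CCCc2c1ccc(c2)-c1cc(c(C#N)[c:4]([Cl:1])n1)-c1ccc(C(C)C)cc1.C[S-:3]>>C1c2c(ccc(c2)-c2cc(-c3ccc(cc3)C(C)C)c([c:4](n2)[S:3]C)C#N)CCC1.[Cl-:1]`. The forecaster thought C4 strongly activated. It reasoned that the adjacent ring nitrogen would withdraw electron density and hold negative charge, and that the ortho cyano group would spread that charge further.

The step is an attack by an anion at an aromatic carbon that carries a halogen. Two bonds change: C4-S3 forms and C4-Cl1 breaks.

How high did the barrier look from the structures alone? The forecaster judged the methanethiolate soft and well stabilised, and it expected a less aggressive attack than from an alkoxide. Chloride should be a good leaving group. The forecaster reasoned that the large ring system would stabilise the spread charge well. The forecaster also reasoned that the binding of the two partners to each other would cost some of the apparent ease. The forecaster concluded with a single figure for the barrier.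

And the two changing bonds? The forecaster pictured a transition state with S3 substantially bonded to C4. The forecaster expected C4-S3 to be long all the same. C4-Cl1 should be stretched but unbroken there. It reasoned that charge would move from sulfur into the ring and on toward chlorine.

What, then, does the calculation say about the height?

Geometries and energies come from the neural network potential OrbMol v2. Energies are gas-phase electronic energy, measured from the partners' complex.

For this step the calculation shows a 5.3 kcal/mol barrier. The blind forecast of 12.0 kcal/mol for the barrier proved 6.7 kcal/mol too high. The barrier is counted from a single arrangement and conformer of the partners, and a lower one may exist.

What separates the two sides in energy? The calculation places a reaction energy of -32.6 kcal/mol between the minima at either end, the products lying together as one complex.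

Which partner gives charge to which? Wiberg bond orders and charges are those of GFN2-xTB. Between the two partners, the methanethiolate has given up electron density at the transition state, and the substrate has taken up electron density at the transition state.

Now the bond that forms. The new bond comes to a C4-S3 distance of 1.78 Å at the end of the path. The saddle point shows a C4-S3 bond order of 0.29 at the saddle point and a C4-S3 distance of 2.60 Å in the transition state. The guess of 2.15 Å for C4-S3 turned out 0.45 Å too short.

Last, the bond that breaks. The substrate enters with C4-Cl1 measuring 1.74 Å at the reactant end of the path. The saddle point carries a C4-Cl1 bond order of 0.94 at the saddle and a C4-Cl1 distance of 1.75 Å in the transition structure. The guess of 2.05 Å for C4-Cl1 was 0.30 Å too long. The potential imitates ωB97M-V in def2-TZVPD. The energy of the saddle point was lowered by three tenths of a kcal/mol, a shift fitted to DFT on similar steps.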